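`Clc1ccc([N:3]=[N+:6]=[N-:4])cc1.C[C:2](C)=[CH2:9]`

Let us put the bonds on the board: N3-C9 forms and N4-C2 forms. Those are the two new bonds, and nothing in the drawing breaks outright. The azide is `Clc1ccc([N:3]=[N+:6]=[N-:4])cc1`: N3 carries the chlorophenyl ring, N6 sits in the middle with the formal positive charge, and N4 is the terminal nitrogen with the formal negative charge. The alkene is `C[C:2](C)=[CH2:9]`: C2 bears both methyl groups and C9 is the methylene end. In the product `C[C:2]1(C)[N:4]=[N:6][N:3](c2ccc(Cl)cc2)[CH2:9]1` the chain N3, N6, N4 is closed through C2 and C9. The formal charges are gone, and C9-C2 and N3-N6 each drop to a single bond.

At the saddle point the reacting atoms form a ring of five atoms: N3, N6, N4, C2 and C9. We locate that saddle point, and the minima on both sides of it, with B3LYP-D3(BJ)/def2-SVP; every other level we look at is a single point on those same structures.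

What do we want to know? How high is the climb from the two separate molecules to this saddle point, and what number do we get when another level evaluates the same structures? And what does the ring closure return?

Before any energy goes on the board, our convention: the level is B3LYP-D3(BJ)/def2-SVP in the gas phase and the energies are given in electronic energy, unless something else is named; a barrier is counted from the separated molecules.

Now the barriers, one level after another: the barrier in electronic energy above the separated molecules in the gas phase, always with the saddle point and the minima on both sides as optimised at B3LYP-D3(BJ)/def2-SVP, comes to 14.9 kcal/mol at B3LYP-D3(BJ)/def2-SVP, 23.7 kcal/mol at M06-2X/def2-TZVP and 14.9 kcal/mol at PBE0-D3(BJ)/def2-SVP.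

The reaction energies get their own corner of the board. The geometry's own level yields a reaction energy in electronic energy between the separate, relaxed molecules of the two sides at B3LYP-D3(BJ)/def2-SVP in the gas phase that comes to -29.1 kcal/mol. Beside it we write a reaction energy in electronic energy between the separate, relaxed molecules of the two sides at M06-2X/def2-TZVP//B3LYP-D3(BJ)/def2-SVP in the gas phase that comes to -28.9 kcal/mol. The third entry is a reaction energy in electronic energy between the separate, relaxed molecules of the two sides at PBE0-D3(BJ)/def2-SVP//B3LYP-D3(BJ)/def2-SVP in the gas phase that comes to -36.8 kcal/mol.

Then the shifts in the barrier, in the same order of levels. Set against B3LYP-D3(BJ)/def2-SVP, M06-2X/def2-TZVP//B3LYP-D3(BJ)/def2-SVP raises the barrier, counted from the separated molecules, by 8.8 kcal/mol, both in electronic energy in the gas phase. Set against B3LYP-D3(BJ)/def2-SVP, PBE0-D3(BJ)/def2-SVP//B3LYP-D3(BJ)/def2-SVP moves the barrier, counted from the separated molecules, by 0.0 kcal/mol, which counts as about the same, both in electronic energy in the gas phase.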